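A: The forecaster had the drawn structures, the list of changing bonds, the level and the medium. It had no energy, no length and no charge from the calculation. The reaction as drawn is `C[C:3](CO)([CH:4]=[C:5]=N)[CH2:1]N>>[H]/N=[C:5](/[CH:4]=[C:3](\C)CO)[CH2:1]N`.

B: Read it off for me. What sits where on the left?

A: C3 is a quaternary carbon. It carries a methyl group, a hydroxymethyl group, the aminomethyl carbon C1 and C4. C4 bears one hydrogen and is double-bonded to C5, and C5 is double-bonded to nitrogen.

B: And on the right?

A: C1 sits on C5 and has taken its amino group along. The methyl and hydroxymethyl groups stay on C3. C1-C5 forms and C1-C3 breaks. C3-C4 rises to a double bond, and C5-C4 drops to a single bond.

B: Does C5 keep its double bond to nitrogen?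

A: In both drawings it does, and the list of changing bonds holds no bond to hydrogen. One bond forms, one breaks, and two change their order.

B: What did the forecaster make of that?

A: It reasoned that a saturated carbon migrating across three atoms in a concerted suprafacial move would be orbitally disfavoured. The forecaster judged that such a shift would be costly.

B: Did it see anything that might soften the cost?

A: The forecaster thought the amino group on C1 would lower the cost somewhat. It argued that C5 would be a good acceptor for the incoming carbon.

B: And the geometry of the saddle point?

A: The forecaster pictured the migrating carbon bridging the three atoms symmetrically. It expected both partial bonds to be stretched and similar in length, with C1-C5 a little longer than C1-C3. The forecaster concluded that the transition state would be central.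

B: Then to the calculation. How high is the climb?

A: Energies are given in electronic energy at B3LYP-D3(BJ)/def2-SVP in the gas phase, unless something else is named, and a barrier is counted from the minimum at the reactant end of the path. The calculation gives a 90.5 kcal/mol barrier in electronic energy above the minimum at the reactant end of the path at M06-2X/def2-TZVP//B3LYP-D3(BJ)/def2-SVP in the gas phase. Beside it stands a 90.1 kcal/mol barrier in electronic energy above the minimum at the reactant end of the path at ωB97M-V/def2-TZVP//B3LYP-D3(BJ)/def2-SVP in the gas phase. Last comes an 82.5 kcal/mol barrier in electronic energy above the minimum at the reactant end of the path at B3LYP-D3(BJ)/def2-SVP in the gas phase. The blind forecast of 42.0 kcal/mol for the barrier in electronic energy above the minimum at the reactant end of the path at B3LYP-D3(BJ)/def2-SVP in the gas phase lies 40.5 kcal/mol under the calculated value.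

B: And the overall balance of the step?

A: The step comes with a reaction energy of -9.1 kcal/mol in electronic energy between the minima at the two ends of the path at B3LYP-D3(BJ)/def2-SVP in the gas phase.

B: What motion defines the saddle point?

A: The optimised structure has a single imaginary frequency of 783i cm-1. Of the stretching of the two forming and breaking bonds in the imaginary mode, C1-C5 makes up 77%.

B: Take the breaking bond next. How long does it get?

A: The breaking bond starts from a C1-C3 distance of 1.55 Å at the reactant end of the path and reaches a C1-C3 distance of 2.36 Å at the transition state. The forecast of 2.15 Å for C1-C3 is 0.21 Å shorter than the calculated value.

B: Now the forming bond.

A: The forming bond ends at a C1-C5 distance of 1.52 Å at the product end of the path, and the saddle point has a C1-C5 distance of 2.13 Å at the transition state. On this bond, the forecast of 2.25 Å for C1-C5 is 0.12 Å longer than the calculated value and counts as a hit.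

B: Which of the two is the shorter?

A: C1-C5 at the transition state, 2.13 Å, is shorter than C1-C3, 2.36 Å. The forecaster's guess that C1-C5 would be a little longer than C1-C3 does not hold.

B: What do the bond orders and charges add?

A: The charges are IAO charges and the bond orders are of Wiberg's kind, in the IAO basis. The saddle point has C1-C5 with a bond order of 0.44 at the transition state and C1-C3 with a bond order of 0.31. Around C4 stand C3-C4 with a bond order of 1.27 and C5-C4 with a bond order of 1.50. The migrating carbon appears as C1 with a charge of -0.13 e at the reactant end of the path and C1 with a charge of -0.24 e at the transition state. The carbon it leaves appears as C3 with a charge of 0.04 e at the reactant end of the path and C3 with a charge of 0.11 e at the transition state.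

B: How far along is each bond?

A: For the forming bond, C1-C5 stands at 44% of its change in bond order. For the breaking bond, C1-C3 stands at 68% of its change in bond order. On average the two forming and breaking bonds stand at 56% of their change in bond order. As for the look of the transition state, the blind forecast that the transition state would be central holds: the saddle point is central.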